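Bonds to make and break in `CN(C)C(=O)[CH2:7][N+:4]#[C-:8]>>CN(C)C(=O)[CH2:7][C:8]#[N:4]`: C7-C8 forms, C7-N4 breaks. That is the whole list, two bonds in all, one made and one lost. Left side first: `[C-:8]#[N+:4][CH2:7]C(=O)N(C)C` is a short chain. A dimethylamide group has its carbonyl carbon joined to the methylene carbon C7, and C7 is joined to N4. N4 carries a formal plus charge, C8 at the end of the chain carries a formal minus charge, and the two are triple-bonded, so the left side is an isocyanide with C7 on nitrogen. Now the right side: `CN(C)C(=O)[CH2:7][C:8]#[N:4]` has the same dimethylamide group, the same carbonyl carbon and the same C7, but C7 is joined to C8 and N4 is the terminal atom. C8 and N4 are still triple-bonded to each other, and the formal charges are gone, so the right side is a nitrile, with the cyano group attached through carbon. The atom count is unchanged: the two sides are isomers, one molecule goes in, one comes out, and there is no partner to bring in. Both changed bonds meet at C7. It holds the carbonyl carbon and two hydrogens on both sides, and its fourth bond passes from nitrogen to carbon. N4 starts with two neighbours, C7 and C8, and gives up C7. C8 starts with N4 as its one neighbour and picks up C7. The carbonyl oxygen, the amide nitrogen and its two methyl groups keep their connections throughout. Next question for these notes: how high is the saddle point between these two structures?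

Each number in a solvent rests on single points at the gas-phase geometries, in electronic energy at B3LYP-D3(BJ)/def2-SVP, and is set against the gas phase; the barrier is counted from the minimum at the reactant end of the path; up to 0.5 kcal/mol counts as about the same. Between the isocyanide and the nitrile the calculation finds a barrier of 43.1 kcal/mol in the gas phase. Acetonitrile raises the barrier by 1.0 kcal/mol in the conductor-like model and raises it by 0.5 kcal/mol in SMD: the second counts as about the same as in the gas phase. Toluene raises the barrier by 0.6 kcal/mol in the conductor-like model and raises it by 0.2 kcal/mol in SMD: the second counts as about the same as in the gas phase. In the conductor-like model the barrier comes out about the same in acetonitrile and in toluene: 0.4 kcal/mol apart. Charges are IAO charges. The labelled atoms are the methylene carbon C7, the isocyanide nitrogen N4 and the terminal carbon C8, and at them C7-C8 forms and C7-N4 breaks. The labelled atoms bear about as much charge, whatever its sign, at the transition state as at the reactant end of the path. Of every 100 steps computed alike whose labelled atoms bear about as much charge, signs aside, at the transition state, acetonitrile in the conductor-like model lowers the barrier in 51, leaves it about the same in 33 and raises it in 16: this step is one of the 16 with the higher barrier; in SMD acetonitrile leaves this step's barrier about the same.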